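In `C[C:6]#[CH:7].C1COC([S:4][OH:3])O1>>C[C:6](=[CH2:7])[S@:4](C1OCCO1)=[O:3]`, C6 of the alkyne bears a methyl group and C7 bears one hydrogen, while S4 of the sulfenic acid is bonded to O3 and to a ring carbon. As drawn, from left to right, this step is a syn addition of a sulfenic acid to an alkyne over five centres, giving the vinyl sulfoxide. The left side holds two molecules. One is propyne, a chain of three carbons with its triple bond between C6 and C7. The other is the sulfenic acid, in which O3 carries H3 and is bonded to S4. Its ring has five members: two oxygens, two methylene carbons and the carbon that bears S4. That carbon stands between the two ring oxygens and carries one hydrogen. The right side holds one molecule, the vinyl sulfoxide. Two bonds are new there, C7-H3 and C6-S4, and O3-H3 is gone: H3 passes from O3 to C7. C7-C6 drops to a double bond. C7 is now a methylene end with two hydrogens, and C6 carries the methyl group and S4. S4 has three partners on the product side: C6, O3 and the ring carbon. The sulfur-oxygen bond is drawn single in the acid and double in the sulfoxide, and the drawing gives S4 a defined configuration. Both levels are run on one set of geometries, from B3LYP-D3(BJ)/def2-SVP; each reaction energy is taken between the separate, relaxed molecules of the two sides; all energies are electronic energies in the gas phase. This step's reaction energy is -19.1 kcal/mol at B3LYP/def2-SVP and -26.5 kcal/mol at B3LYP-D3(BJ)/def2-SVP: the reaction energy shifts by -7.4 kcal/mol. Over 339 counted steps of this class, the median shift is -6.9 kcal/mol and eight of ten fall between -9.5 kcal/mol and -5.3 kcal/mol; among those counted, this step lies inside that span. With a further step of this class in hand, take 6.9 kcal/mol off its reaction energy at B3LYP/def2-SVP to estimate the one at B3LYP-D3(BJ)/def2-SVP; 2.6 kcal/mol is the margin (how far that span reaches from its median); that margin is on the change of level alone. For this step the rule yields -19.1 kcal/mol less 6.9 kcal/mol, that is -26.0 kcal/mol; the calculation at B3LYP-D3(BJ)/def2-SVP has -26.5 kcal/mol, a gap of 0.5 kcal/mol, inside the margin; the rule aside, 7.4 kcal/mol separates the value at B3LYP/def2-SVP from the value at B3LYP-D3(BJ)/def2-SVP.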